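`CCS[C:3]([O:5][CH2:6][CH:1]=[CH2:8])=[S:7]`

Three neighbours sit on C3 in the reactant `[CH2:8]=[CH:1][CH2:6][O:5][C:3](=[S:7])SCC`: an ethylsulfanyl group, the doubly bonded sulfur S7, and the oxygen O5, which carries an allyl chain; the step as drawn is `CCS[C:3]([O:5][CH2:6][CH:1]=[CH2:8])=[S:7]>>CCS[C:3](=[O:5])[S:7][CH2:8][CH:1]=[CH2:6]`. As drawn, from left to right, this step is a concerted [3,3] rearrangement of an O-allylic thiono compound to the S-allylic thiolo compound. The allyl chain runs from C6, a methylene carbon bonded to O5, through C1, which bears one hydrogen, to C8, a terminal methylene carbon doubly bonded to C1. The new bond S7-C8 forms between the sulfur and the terminal carbon, and O5-C6 breaks. C3-O5 rises to a double bond and S7-C3 drops to a single bond, leaving C3 a carbonyl carbon that bears two sulfur atoms. C1-C8 drops to a single bond and C6-C1 rises to a double bond, leaving C6 the terminal methylene carbon of an allyl chain that now sits on S7. Geometries from B3LYP-D3(BJ)/def2-SVP; on them electronic energies in the gas phase, barriers from the reactant at its lowest located minimum. This step's numbers are for its boat transition state. This step's barrier is 27.6 kcal/mol at B3LYP/def2-SVP and 25.9 kcal/mol at B3LYP-D3(BJ)/def2-SVP: it moves by -1.7 kcal/mol. Among the 201 steps of its class computed alike the median move is -2.2 kcal/mol; between -3.5 kcal/mol and -1.0 kcal/mol lie eight of ten: this step lies inside that span. For a next step of this class computed alike, add the class's median to its barrier at B3LYP/def2-SVP and allow 1.3 kcal/mol either way for the barrier at B3LYP-D3(BJ)/def2-SVP: in the class itself that held for eight of ten or more of the steps. With nothing added this step's barriers at B3LYP/def2-SVP and at B3LYP-D3(BJ)/def2-SVP lie 1.7 kcal/mol apart; the class's median added gives a sum of 25.4 kcal/mol, 0.5 kcal/mol away: within the allowance. The 201 steps counted do not include this step.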